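`O=[C:5]1[CH:8]=[C:2](Cl)[C@@H:7]1C(F)F`

I read the drawing before anything else. The ring on the left carries a carbonyl oxygen on C5, a chlorine on C2 and a difluoromethyl group on C7. C8 bears one hydrogen and sits between C5 and C2. C7 bears one hydrogen too. Here is the step as drawn: `O=[C:5]1[CH:8]=[C:2](Cl)[C@@H:7]1C(F)F>>O=[C:5]=[CH:8]/[C:2](Cl)=[CH:7]\C(F)F`. The ring has four atoms. I go round it once to be sure: C5, C8, C2, C7, and back to C5. On the right, the ring is gone. I now see an open chain: oxygen, C5, C8, C2, C7, then the difluoromethyl group. The chlorine stays on C2. The difluoromethyl group stays on C7.

Now I list the bond changes. C5-C7 breaks. C5-C8 rises to a double bond. C2-C7 rises to a double bond. C8-C2 drops to a single bond. That settles the bookkeeping.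

The step drawn here, read from left to right, is an electrocyclic ring opening of a cyclobutenone to a vinylketene.

From these structures one would expect a few things. The forecaster expected the chlorine to shave a little off the barrier. It reasoned that the difluoromethyl group would swing outward and shave off a little more, but it mistook the direction: the drawn product has that group cis to C8, so it swings inward. The forecaster expected the transition state near the middle of the path. C5-C7 would be stretched there, and the ketene would not yet be linear. The forecaster reasoned that stretching and twisting would occur together through a single saddle. It concluded that the path would run in one stage.

Now I need energies. The level is B3LYP-D3(BJ)/def2-SVP in the gas phase and the energies are given in electronic energy, unless something else is named; a barrier is counted from the minimum at the reactant end of the path. I also need a measure for the bonds. The bond orders are of Wiberg's kind, in the IAO basis and the charges are IAO charges.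

The bond I watch is C5-C7. At 6% of the stretch of the path in which the bonds change the electronic energy at B3LYP-D3(BJ)/def2-SVP in the gas phase is 9.4 kcal/mol above the minimum at the reactant end of the path, with C5-C7 at 1.67 Å (bond order 0.82).

Where does the transition state lie? The transition state comes at 59% of the stretch of the path in which the bonds change. The blind forecast that the transition state would be central does not hold: judged by how far the bond changes have come, the transition state is late.

How high is that saddle? The calculation gives a 24.4 kcal/mol barrier in electronic energy above the minimum at the reactant end of the path at B3LYP-D3(BJ)/def2-SVP in the gas phase. Beside it stands a 27.6 kcal/mol barrier in electronic energy above the minimum at the reactant end of the path at ωB97M-V/def2-TZVP//B3LYP-D3(BJ)/def2-SVP in the gas phase. The blind forecast of 27.0 kcal/mol for the barrier in electronic energy above the minimum at the reactant end of the path at B3LYP-D3(BJ)/def2-SVP in the gas phase came out 2.6 kcal/mol too high.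

Now I read C5-C7 at the saddle itself. At 59% of the stretch of the path in which the bonds change the electronic energy at B3LYP-D3(BJ)/def2-SVP in the gas phase is 24.4 kcal/mol above the minimum at the reactant end of the path, with C5-C7 at 2.19 Å (bond order 0.35). At 59% of that stretch the path is not yet at its end: the energy there lies 25.3 kcal/mol above the minimum at the product end of the path. The step has a reaction energy of -0.9 kcal/mol in electronic energy between the minima at the two ends of the path at B3LYP-D3(BJ)/def2-SVP in the gas phase.

How many stages does the path run in? The blind forecast that the path would run in one stage holds: along the path the bonds change in one stage.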